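The bonds to be made and broken stand in the drawn reaction: `COC(=O)[C:3]1=[C:9](c2ccc(Cl)cc2)[CH2:7][C:8](=[O:6])[CH2:5]1>>COC(=O)[C:3]([C:9](c1ccc(Cl)cc1)=[CH2:7])=[CH2:5].[C-:8]#[O+:6]`. The step drawn here, read from left to right, is a cheletropic loss of carbon monoxide from a cyclic ketone to a diene. The reactant `COC(=O)[C:3]1=[C:9](c2ccc(Cl)cc2)[CH2:7][C:8](=[O:6])[CH2:5]1` is a five-membered carbocyclic ketone whose ring runs C3, C9, C7, C8, C5 and back to C3. The carbonyl carbon C8 carries O6 and lies between the two methylene carbons C7 and C5. Each of these methylene carbons bears two hydrogens and is bonded to one further ring carbon, C7 to C9 and C5 to C3. Across the ring from C8 stands the double bond C3-C9, with the methyl ester group on C3 and the para-chlorophenyl group on C9. Two bonds break, C7-C8 and C5-C8, and they are the two ring bonds of C8. No pair of atoms that is unbonded in the reactant becomes bonded in the products. One molecule enters and two leave. C8 departs with O6 as carbon monoxide, `[C-:8]#[O+:6]`, in which C8-O6 rises to a triple bond. The four remaining ring carbons form an open chain, in which C7-C9 rises to a double bond, C3-C5 rises to a double bond and C9-C3 drops to a single bond. The organic product `[CH2:5]=[C:3]([C:9](=[CH2:7])c1ccc(Cl)cc1)C(=O)OC` is an acyclic diene with methylene ends at C5 and C7. The geometries come from B3LYP-D3(BJ)/def2-SVP; the barriers, electronic energies in the gas phase, count from the reactant at its lowest located minimum. From B3LYP-D3(BJ)/def2-SVP to B3LYP-D3(BJ)/def2-TZVP this step's barrier goes from 54.6 kcal/mol to 50.2 kcal/mol: by -4.4 kcal/mol. Among the 386 steps of its class computed alike the median move is -3.5 kcal/mol; between -4.0 kcal/mol and -2.7 kcal/mol lie eight of ten: this step lies under the lower end of that span. For a next step of this class computed alike, add the class's median to its barrier at B3LYP-D3(BJ)/def2-SVP and allow 0.8 kcal/mol either way for the barrier at B3LYP-D3(BJ)/def2-TZVP: eight of ten or more of the counted steps lay inside. Left as it stands, this step's 54.6 kcal/mol at B3LYP-D3(BJ)/def2-SVP lies 4.4 kcal/mol from its barrier at B3LYP-D3(BJ)/def2-TZVP; the sum with the median, 51.1 kcal/mol, is 0.9 kcal/mol off, outside the allowance. This step is itself among the 386 steps counted.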